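Bonds to make and break in `CS[C:8]([O:2][CH2:4][C:7](OC(C)=O)=[CH2:6])=[S:1]>>CS[C:8](=[O:2])[S:1][CH2:6][C:7](OC(C)=O)=[CH2:4]`: S1-C6 forms, O2-C4 breaks. As drawn, from left to right, this step is a [3,3] rearrangement of an O-allylic thiono compound to the S-allylic thiolo compound, drawn as one step. The reactant is a thiocarbonyl compound centred on C8: that carbon holds S1 by a double bond, O2 by a single bond, and a third neighbour, the sulfur of a methylthio group. O2 is the link to C4, a methylene carbon bonded to C7. C7 is an alkene carbon: it carries an acetate group through that group's ester oxygen, and it is double-bonded to C6, a terminal methylene. At C8, C8-O2 rises to a double bond and S1-C8 drops to a single bond. Along the carbon chain, C4-C7 rises to a double bond and C7-C6 drops to a single bond. The product is a carbonyl compound at C8, with O2 as the carbonyl oxygen and with S1 and the methylthio sulfur as its two sulfur neighbours. S1 bears C6, a methylene carbon, and C4 is the terminal methylene on C7, the carbon with the acetate. Every barrier here is an electronic energy at B3LYP-D3(BJ)/def2-SVP; the zero of every barrier is the reactant at its lowest located minimum; no structure was relaxed in a solvent model: each such model acts on the gas-phase geometries as they are. From the gas phase to a conductor-like polarizable continuum model of acetonitrile this step's barrier goes from 25.7 kcal/mol to 25.8 kcal/mol: the change of medium shifts the barrier by +0.1 kcal/mol. Looking at all 367 counted steps of this class, the median shift of the barrier is -1.6 kcal/mol; eight of ten lie between -2.5 kcal/mol and -0.5 kcal/mol; this step is one of the counted; it lies above that span. For a further step that belongs to this class, the class's rule gives that step's barrier in the conductor-like model of acetonitrile as the one in the gas phase less 1.6 kcal/mol; the margin on that is 1.1 kcal/mol, the farthest that the span runs from its median; no error of a continuum model is in that margin, only the spread of the shift; more than half of the median shift is margin here (1.1 kcal/mol of 1.6 kcal/mol): the direction carries to a further step, the size much less so. Taking this step as the case, 25.7 kcal/mol less 1.6 kcal/mol is 24.1 kcal/mol, while the conductor-like model of acetonitrile gives 25.8 kcal/mol, so that 1.7 kcal/mol lies between the two, outside the margin; the barrier in the gas phase, left as it is, lies 0.1 kcal/mol from the value computed in the conductor-like model of acetonitrile: nearer than the rule's estimate. The path computed for this step runs through the boat saddle point. With the geometries unchanged, a better level, ωB97M-V/def2-TZVP, gives this step a gas-phase barrier of 32.9 kcal/mol.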